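In `Cl[C:7]#[CH:9]` a chlorine sits on C7 and a hydrogen on C9, and these two carbons share a triple bond. In `C[S:2][OH:6]` a methyl group and O6 sit on S2, and O6 carries H6. The product as drawn is `C[S@@:2](/[CH:9]=[CH:7]/Cl)=[O:6]`. As drawn, from left to right, this step is a syn addition of a sulfenic acid to an alkyne over five centres, giving the vinyl sulfoxide. The O6-H6 bond breaks, and H6 ends up on the chlorine-bearing carbon, where the C7-H6 bond forms. The C9-S2 bond forms at the other alkyne carbon, the one with the hydrogen. C7-C9 goes from a triple bond to a double bond. In the product O6 is doubly bound to S2 and carries no hydrogen, and across that double bond S2 and the chlorine lie on opposite sides. Both barriers are electronic energies in the gas phase, counted from the separated molecules, on geometries from B3LYP-D3(BJ)/def2-SVP. The barrier of this step: 8.0 kcal/mol at B3LYP-D3(BJ)/def2-SVP; 14.0 kcal/mol at ωB97M-V/def2-TZVP; the move, +6.0 kcal/mol. In its class the 338 steps computed alike have a median move of +6.1 kcal/mol; eight of ten are found in the span from +5.4 kcal/mol to +6.8 kcal/mol: this step lies inside that span. The class's median added to the barrier at B3LYP-D3(BJ)/def2-SVP estimates the barrier at ωB97M-V/def2-TZVP for a next step computed alike, 0.7 kcal/mol being the allowance: in the class itself that held for eight of ten or more of the steps. The bare distance between this step's two barriers is 6.0 kcal/mol; the sum with the median is 14.1 kcal/mol, 0.1 kcal/mol the distance left: within the allowance. This step belongs to the 338 steps counted.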